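On seeing the two structures, the forecaster thought of a cycloaddition in which a four-carbon chain with two double bonds adds across the double bond of a second molecule. The drawn reaction is `N#C/[CH:5]=[CH:3]\[CH:1]=[CH2:9].O=C/[CH:2]=[CH:6]/Cl>>N#C[C@@H:5]1[CH:3]=[CH:1][CH2:9][C@H:6](Cl)[C@H:2]1C=O`. Partner A is `[CH2:9]=[CH:1]/[CH:3]=[CH:5]\C#N`, which bears C1, C3, C5 and C9, and partner B is `O=C/[CH:2]=[CH:6]/Cl`, which bears C2 and C6. In the product a six-membered ring carries the cyano group, the aldehyde group and the chlorine atom on three neighbouring saturated carbons. Two new bonds are needed for this: C9-C6 forms and C5-C2 forms. C9 is the unsubstituted methylene end of partner A, and C5 is the end that bears the cyano group. In partner B, C2 bears the aldehyde group and C6 bears the chlorine atom.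

The forecaster reasoned that both partners carry groups that pull electron density away. It reasoned that the cyano group should weaken the donor ability of the four-carbon chain, and that the chlorine atom should be only a weak donor on the other side. The forecaster judged the pairing to be electronically mismatched, so the barrier was expected to lie above that of an unsubstituted parent case. The forecaster also thought that the cis placement of the cyano group would make the reactive s-cis arrangement harder to reach, which should add to the cost.

On the two new bonds the forecaster argued from the aldehyde group. It mistook C2 for the carbon of the double bond that accepts electrons best, which in this conjugated aldehyde is the far carbon, C6, and reasoned that the bond from C2 to the chain would be polarised by the aldehyde group. The forecaster thought that chlorine would hold C6 back. The bond at C2 was therefore expected to be the shorter of the two at the saddle point, and the bond at C6 was expected to be the longer. For a bimolecular cycloaddition of this kind the forecaster expected a central transition state.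

The optimised saddle point is endo, with the aldehyde group s-cis to the C2-C6 double bond, and its reacting atoms form a ring of six atoms. It has a single imaginary frequency of 536i cm-1. The geometry is taken bond by bond, beginning at the methylene end, where the structure shows C9-C6 measuring 1.95 Å at the transition state. The forecast of 2.45 Å for C9-C6 came out 0.50 Å too long. At the cyano-bearing end the same structure has C5-C2 measuring 2.71 Å. For this second distance, the forecast of 2.15 Å for C5-C2 came out 0.56 Å too short. The imaginary mode can be asked how it is divided between the two contacts: of the stretching of the two forming bonds in the imaginary mode, C9-C6 makes up 92%.

A distance alone does not say how much bonding has developed, and for that a convention is required: by bond order is meant the Wiberg bond order in the IAO basis, by charge the IAO charge, at B3LYP-D3(BJ)/def2-SVP. On that scale, the bond order of C9-C6 at the transition state, 0.54, is larger than that of C5-C2, 0.18. Set against the values of the product, C9-C6 has covered 53% of the way to its product bond order at the transition state, and C5-C2 has covered 19% of the way to its product bond order. The path itself was followed as well, and along the path the bonds change in one stage. The mean of the two forming bonds locates the saddle point between the two ends of the path: on average the two forming bonds stand at 36% of their change in bond order at the transition state. As to the position, the blind forecast that the transition state would be central does not hold: the transition state is early.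

The frontier orbitals of the separate molecules bear on the question of which partner gives and which takes. In the calculation, the gap from the HOMO of partner A to the LUMO of partner B at B3LYP-D3(BJ)/def2-SVP, 4.8 eV, and the gap from the HOMO of partner B to the LUMO of partner A at B3LYP-D3(BJ)/def2-SVP, 5.0 eV, are about the same.

What remains is the energy, and the convention comes before any value: barriers are counted from the separated molecules; unless something else is named they are given in electronic energy, in the gas phase, at ωB97M-V/def2-TZVP//B3LYP-D3(BJ)/def2-SVP. The ring closure comes with a reaction energy in electronic energy between the separate, relaxed molecules of the two sides at ωB97M-V/def2-TZVP//B3LYP-D3(BJ)/def2-SVP in the gas phase that comes to -41.7 kcal/mol. The height of the saddle point depends on the functional applied to the fixed geometry. At the level of the geometry itself one finds a barrier of 14.3 kcal/mol in electronic energy above the separated molecules at B3LYP-D3(BJ)/def2-SVP in the gas phase. A further functional returns a barrier of 18.5 kcal/mol in electronic energy above the separated molecules at M06-2X/6-311+G(d,p)//B3LYP-D3(BJ)/def2-SVP in the gas phase. The reference level yields a barrier of 21.9 kcal/mol in electronic energy above the separated molecules at ωB97M-V/def2-TZVP//B3LYP-D3(BJ)/def2-SVP in the gas phase. The blind forecast of 27.0 kcal/mol for the barrier in electronic energy above the separated molecules at ωB97M-V/def2-TZVP//B3LYP-D3(BJ)/def2-SVP in the gas phase came out 5.1 kcal/mol too high.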